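How high is the barrier of this step, and what does that number depend on?

Start with the groups as drawn in `FC(F)(F)[C:2]([CH:5]=[CH2:4])=[CH2:6].O=C[C:3](F)=[CH2:1]>>O=C[C@@:3]1(F)[CH2:6][C:2](C(F)(F)F)=[CH:5][CH2:4][CH2:1]1`: the trifluoromethyl group sits on C2, next to the reacting carbon C6, and C3 carries a fluorine and a formyl group. The step drawn here, read from left to right, is a Diels-Alder reaction. Now read the changes off the drawing. C4-C1 and C6-C3 form as new bonds. C5-C2 rises to a double bond, while C4-C5, C2-C6 and C1-C3 each drop to a single bond.

The forecaster reasoned that the formyl group would pull electron density from the dienophile. It reasoned that the trifluoromethyl group would pull from the diene as well, which would leave the partners poorly matched. The forecaster judged that the placement of the two groups should push the barrier up further. For the overall energy, the forecaster reasoned that exchanging two pi bonds for two single bonds should make the step strongly downhill. It expected fluorine on a saturated carbon to add a little further stabilization.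

Now for the numbers, where one convention applies: unless something else is named, barriers are counted from the separated molecules and given in electronic energy, in the gas phase, at ωB97M-V/def2-TZVP//B3LYP-D3(BJ)/def2-SVP. The step has a 16.4 kcal/mol barrier above the separated molecules, in electronic energy at ωB97M-V/def2-TZVP//B3LYP-D3(BJ)/def2-SVP in the gas phase. On that height, the blind forecast of 22.0 kcal/mol for the barrier in electronic energy above the separated molecules at ωB97M-V/def2-TZVP//B3LYP-D3(BJ)/def2-SVP in the gas phase was 5.6 kcal/mol too high.

Next comes the starting point of the count. The reactant end of the path is a complex of the two partners. Counted from there, the step has a 20.2 kcal/mol barrier above the complex of the two partners, in electronic energy at ωB97M-V/def2-TZVP//B3LYP-D3(BJ)/def2-SVP in the gas phase. The distance between the two zeros can be read at the level of the geometries as well. Counted from the complex of the two partners the barrier in electronic energy at B3LYP-D3(BJ)/def2-SVP in the gas phase is 5.6 kcal/mol higher than counted from the separated molecules. Keep basis-set superposition in mind: with a double-zeta basis, partners that sit close use each other's basis functions, so the complex and the saddle point both come out a few kcal/mol too low relative to the separated molecules.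

Now the level. Keeping the structures of the saddle point and of the minima on both sides as B3LYP-D3(BJ)/def2-SVP gave them, the barrier in electronic energy above the separated molecules in the gas phase is 9.5 kcal/mol at B3LYP-D3(BJ)/def2-SVP, 12.7 kcal/mol at M06-2X/6-31G(d), 7.7 kcal/mol at PBE0-D3(BJ)/def2-SVP, 16.8 kcal/mol at ωB97X-D/def2-TZVP and 16.4 kcal/mol at ωB97M-V/def2-TZVP. Taking the shifts one at a time, from B3LYP-D3(BJ)/def2-SVP to M06-2X/6-31G(d)//B3LYP-D3(BJ)/def2-SVP the barrier, counted from the separated molecules, rises by 3.2 kcal/mol; both barriers are in electronic energy in the gas phase. Next, from B3LYP-D3(BJ)/def2-SVP to PBE0-D3(BJ)/def2-SVP//B3LYP-D3(BJ)/def2-SVP the barrier, counted from the separated molecules, falls by 1.8 kcal/mol; both barriers are in electronic energy in the gas phase. Then, from B3LYP-D3(BJ)/def2-SVP to ωB97X-D/def2-TZVP//B3LYP-D3(BJ)/def2-SVP the barrier, counted from the separated molecules, rises by 7.3 kcal/mol; both barriers are in electronic energy in the gas phase.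

The medium comes last. The barrier, counted from the separated molecules, moves by 0.5 kcal/mol on the way from the gas phase into a conductor-like polarizable continuum model of toluene, at B3LYP-D3(BJ)/def2-SVP, in electronic energy: the two values count as about the same. The barrier, counted from the separated molecules, falls by 1.1 kcal/mol on the way from the gas phase into the SMD (solvation model based on density) continuum model of toluene, at B3LYP-D3(BJ)/def2-SVP, in electronic energy. The barrier, counted from the separated molecules, moves by 1.0 kcal/mol on the way from the gas phase into a conductor-like polarizable continuum model of acetonitrile, at B3LYP-D3(BJ)/def2-SVP, in electronic energy: the two values count as about the same. The barrier, counted from the separated molecules, falls by 2.0 kcal/mol on the way from the gas phase into the SMD (solvation model based on density) continuum model of acetonitrile, at B3LYP-D3(BJ)/def2-SVP, in electronic energy.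

Where does the step lead? The path ends at a -48.7 kcal/mol reaction energy between the minima at the two ends of the path, in electronic energy at ωB97M-V/def2-TZVP//B3LYP-D3(BJ)/def2-SVP in the gas phase. The geometry's own level gives a -45.1 kcal/mol reaction energy between the minima at the two ends of the path, in electronic energy at B3LYP-D3(BJ)/def2-SVP in the gas phase. The two sides show a -52.4 kcal/mol reaction energy between the separate, relaxed molecules of the two sides, in electronic energy at ωB97M-V/def2-TZVP//B3LYP-D3(BJ)/def2-SVP in the gas phase. The blind forecast of -38.0 kcal/mol for the reaction energy in electronic energy between the separate, relaxed molecules of the two sides at ωB97M-V/def2-TZVP//B3LYP-D3(BJ)/def2-SVP in the gas phase was 14.4 kcal/mol too high.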